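Read as drawn, the step brings two molecules into one: `Cl[C:6]#[N+:8][N-:2]c1ccccc1.c1csc([C:7]#[CH:9])c1>>Cl[c:6]1[n:8][n:2](-c2ccccc2)[c:7](-c2cccs2)[cH:9]1`. In `Cl[C:6]#[N+:8][N-:2]c1ccccc1` a chlorine atom sits on C6, a phenyl group sits on N2, and N8, between them, carries no substituent. The formal charges are drawn as plus on N8 and minus on N2. In `[CH:9]#[C:7]c1cccs1` the triple bond runs between C7, which bears the thiophene ring through the ring carbon next to sulfur, and C9, which bears hydrogen. As drawn, from left to right, this step is a 1,3-dipolar cycloaddition of a nitrile imine to an alkyne.

Two bonds form, C6-C9 and N2-C7. Each joins one end of the chain C6, N8, N2 to one end of the alkyne unit: C9 meets the chlorine-bearing C6, and C7 meets the phenyl-bearing N2. The drawn product `Cl[c:6]1[cH:9][c:7](-c2cccs2)[n:2](-c2ccccc2)[n:8]1` holds a five-membered ring, so the phenyl group and the thiophene ring stand on neighbouring ring atoms, N2 and C7, while chlorine on C6 stands next to C9 with its hydrogen. C6-N8 and C9-C7 are drawn as triple bonds on the left and stand inside that ring on the right. The drawings leave the course between these two ends open, and what follows concerns one path for this one pair of partners.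

Two conventions apply to the figures below. For the energies, unless something else is named, barriers are counted from the complex of the two partners and given in electronic energy, in the gas phase, at B3LYP-D3(BJ)/def2-SVP. For the bonds, the charges are IAO charges and the bond orders are of Wiberg's kind, in the IAO basis.

The distances to watch are C6-C9 and N2-C7. At 2% of the stretch of the path in which the bonds change, the electronic energy at B3LYP-D3(BJ)/def2-SVP in the gas phase is 5.2 kcal/mol above the complex of the two partners, with C6-C9 at 2.52 Å (bond order 0.10), N2-C7 at 2.91 Å (0.05).

Where does the transition state lie? The transition state comes at 12% of the stretch of the path in which the bonds change. The climb to that saddle point comes out as a barrier of 6.0 kcal/mol at B3LYP-D3(BJ)/def2-SVP in the gas phase, in electronic energy, above the complex of the two partners. Beside it stands a barrier of 9.9 kcal/mol at ωB97M-V/def2-TZVP//B3LYP-D3(BJ)/def2-SVP in the gas phase, in electronic energy, above the complex of the two partners.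

How far have the two forming bonds come at the transition state? The two forming bonds have made 11% of their change in bond order at the transition state, on average: by that measure (under 40% early, over 60% late) it is early; where it lies on the way, in per cent of the stretch, is another measure.

The question of sequence concerns the same two bonds. Do they change together or one after the other? Along the path C6-C9 changes before N2-C7. In figures, C6-C9 is half changed at 35% of the stretch of the path in which the bonds change, and N2-C7 is half changed at 69% of that stretch. The path has a single stage.

Attention now returns to the atoms C6, C9, N2 and C7, all of them by this stage joined in the calculation's geometry by short contacts. At 74% of the stretch of the path in which the bonds change, the electronic energy at B3LYP-D3(BJ)/def2-SVP in the gas phase is 47.3 kcal/mol below the complex of the two partners, with C6-C9 at 1.49 Å (bond order 1.11), N2-C7 at 1.94 Å (0.70). At 74% of that stretch the path is not yet at its end: the energy there lies 55.6 kcal/mol above the minimum at the product end of the path. The step has a -102.9 kcal/mol reaction energy at B3LYP-D3(BJ)/def2-SVP in the gas phase, in electronic energy, between the minima at the two ends of the path.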